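Read the groups on the reacting atoms straight off the drawing: `CS[C:4](=[S:9])[O:2][CH2:6][CH2:1]C(=O)N(C)C>>CS[C:4]([SH:9])=[O:2].CN(C)C(=O)[CH:1]=[CH2:6]`. The step drawn here, read from left to right, is a Chugaev elimination. The reactant `CS[C:4](=[S:9])[O:2][CH2:6][CH2:1]C(=O)N(C)C` is one open-chain molecule with two ends of interest. At one end stands C4, a carbon with three neighbours: a methylthio group, the sulfur S9 held by a double bond, and the oxygen O2 held by a single bond. O2 links C4 to the chain through the methylene carbon C6. C6 bears two hydrogens beside its bonds to O2 and C1. C1 is a second methylene carbon, and it carries the dimethylamide group through that group's carbonyl carbon. Of the two hydrogens on C1, H1 is the reacting one. Along the molecule the reacting atoms run S9, C4, O2, C6, C1, with H1 on the far end. The methylthio group and the dimethylamide group are drawn unchanged on both sides of the arrow.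

Now the bonds. The H1-C1 bond breaks, and the new H1-S9 bond forms. The C6-O2 bond breaks as well, and this is the bond whose loss splits the one molecule into two. C1-C6 rises to a double bond. O2-C4 rises to a double bond, and C4-S9 drops to a single bond. At the saddle point the reacting atoms form a ring of six atoms. The products are `CS[C:4](=[O:2])[SH:9]`, in which S9 now bears the former H1, and `[CH2:6]=[CH:1]C(=O)N(C)C`, in which the new double bond has the dimethylamide group on C1 and ends in a methylene at C6.

Both barriers count from the reactant at its lowest located minimum, at B3LYP-D3(BJ)/def2-SVP in the gas phase, with geometries and harmonic frequencies of that level; in this class one molecule passes through the saddle point. Added here is the change in zero-point energy, the energy that a molecule's vibrations keep even at absolute zero. The barrier goes from 37.4 kcal/mol in electronic energy to 32.6 kcal/mol with zero-point energy: by -4.8 kcal/mol. Over 109 counted reactions of the class: a median of -4.5 kcal/mol, -5.2 kcal/mol to -3.6 kcal/mol for four in five. A margin of 0.9 kcal/mol around the electronic barrier less 4.5 kcal/mol took in at least four in five of these reactions: keep it for a further reaction. Here: 37.4 kcal/mol less 4.5 kcal/mol leaves 32.9 kcal/mol, against 32.6 kcal/mol computed: 0.3 kcal/mol apart, inside the margin.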